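Take the ring of atoms in which the bonds change in `CO[c:4]1o[cH:2][cH:8][cH:1]1.COCC[CH:5]=[O:7]>>COCC[C@H:5]1[C@@H:2]2O[C@@:4](OC)([CH:1]=[CH:8]2)[O:7]1`: at the saddle point it holds six atoms, C2, C8, C1, C4, O7 and C5. C2, C8, C1 and C4 are the four carbons of the furan `CO[c:4]1[cH:1][cH:8][cH:2]o1`, with the methoxy group on C4 and the ring oxygen joined to both C4 and C2. C5 and O7 are the carbonyl carbon and the carbonyl oxygen of the aldehyde `COCC[CH:5]=[O:7]`, and C5 also carries the chain that ends in a methoxy group.

The step drawn here, read from left to right, is a hetero-Diels-Alder reaction of a diene with a heterodienophile.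

Reading the two sides against each other, C2-C5 forms and C4-O7 forms. C5-O7 drops to a single bond. C1-C4 drops to a single bond, C2-C8 drops to a single bond, and C8-C1 rises to a double bond. In the product `COCC[C@@H:5]1[O:7][C@:4]2(OC)[CH:1]=[CH:8][C@H:2]1O2` the old ring oxygen bridges C2 and C4, and C4 carries the methoxy group, that oxygen, O7 and C1.

The saddle point and the minima on both sides were optimised at B3LYP-D3(BJ)/def2-SVP, and every other level here is a single point on those geometries. How high is the barrier at the geometry's own level, and what is the reaction energy? What do the other levels give for those two numbers, and what shift does each bring?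

Here the level is B3LYP-D3(BJ)/def2-SVP in the gas phase, energies are told in electronic energy and a barrier is measured from the separated molecules, save where something else is named. For this step the calculation finds a barrier of 14.8 kcal/mol at B3LYP-D3(BJ)/def2-SVP in the gas phase, in electronic energy, above the separated molecules. The two sides are separated by a reaction energy of -0.8 kcal/mol at B3LYP-D3(BJ)/def2-SVP in the gas phase, in electronic energy, between the separate, relaxed molecules of the two sides.

The next two levels share one basis set. The first of this pair gives a barrier of 20.3 kcal/mol at B3LYP/6-31G(d)//B3LYP-D3(BJ)/def2-SVP in the gas phase, in electronic energy, above the separated molecules. For the two sides it has a reaction energy of 3.7 kcal/mol at B3LYP/6-31G(d)//B3LYP-D3(BJ)/def2-SVP in the gas phase, in electronic energy, between the separate, relaxed molecules of the two sides. In electronic energy in the gas phase, the change from B3LYP-D3(BJ)/def2-SVP to B3LYP/6-31G(d)//B3LYP-D3(BJ)/def2-SVP raises the barrier, counted from the separated molecules, by 5.5 kcal/mol.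

The second of the pair comes to a barrier of 13.2 kcal/mol at B3LYP-D3(BJ)/6-31G(d)//B3LYP-D3(BJ)/def2-SVP in the gas phase, in electronic energy, above the separated molecules. Beside that barrier stands a reaction energy of -3.0 kcal/mol at B3LYP-D3(BJ)/6-31G(d)//B3LYP-D3(BJ)/def2-SVP in the gas phase, in electronic energy, between the separate, relaxed molecules of the two sides. In electronic energy in the gas phase, the change from B3LYP-D3(BJ)/def2-SVP to B3LYP-D3(BJ)/6-31G(d)//B3LYP-D3(BJ)/def2-SVP lowers the barrier, counted from the separated molecules, by 1.6 kcal/mol.

Now the basis set changes again, and two levels share the new one. The first of these two yields a barrier of 18.9 kcal/mol at M06-2X/def2-TZVP//B3LYP-D3(BJ)/def2-SVP in the gas phase, in electronic energy, above the separated molecules. Its figure for the two sides is a reaction energy of -3.1 kcal/mol at M06-2X/def2-TZVP//B3LYP-D3(BJ)/def2-SVP in the gas phase, in electronic energy, between the separate, relaxed molecules of the two sides. In electronic energy in the gas phase, the change from B3LYP-D3(BJ)/def2-SVP to M06-2X/def2-TZVP//B3LYP-D3(BJ)/def2-SVP raises the barrier, counted from the separated molecules, by 4.1 kcal/mol.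

The second of these two yields a barrier of 17.0 kcal/mol at ωB97M-V/def2-TZVP//B3LYP-D3(BJ)/def2-SVP in the gas phase, in electronic energy, above the separated molecules. For the two sides there is a reaction energy of -5.5 kcal/mol at ωB97M-V/def2-TZVP//B3LYP-D3(BJ)/def2-SVP in the gas phase, in electronic energy, between the separate, relaxed molecules of the two sides. In electronic energy in the gas phase, the change from B3LYP-D3(BJ)/def2-SVP to ωB97M-V/def2-TZVP//B3LYP-D3(BJ)/def2-SVP raises the barrier, counted from the separated molecules, by 2.2 kcal/mol.

One level remains, with a basis set of its own. The same saddle point here carries a barrier of 17.7 kcal/mol at ωB97X-D/6-311+G(d,p)//B3LYP-D3(BJ)/def2-SVP in the gas phase, in electronic energy, above the separated molecules. The two sides come with a reaction energy of -2.5 kcal/mol at ωB97X-D/6-311+G(d,p)//B3LYP-D3(BJ)/def2-SVP in the gas phase, in electronic energy, between the separate, relaxed molecules of the two sides. In electronic energy in the gas phase, the change from B3LYP-D3(BJ)/def2-SVP to ωB97X-D/6-311+G(d,p)//B3LYP-D3(BJ)/def2-SVP raises the barrier, counted from the separated molecules, by 2.9 kcal/mol.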